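`C[C:3](=O)[C@@:5]1(C)[CH:7]=[CH:1][C:9](C=O)=[CH:6]1`

You are looking for two bonds: the bond to be made is C3-C6, the bond to be broken is C3-C5, and you can find both in the reaction as drawn: `C[C:3](=O)[C@@:5]1(C)[CH:7]=[CH:1][C:9](C=O)=[CH:6]1>>C[C:3](=O)[C@H:6]1[C:5](C)=[CH:7][CH:1]=[C:9]1C=O`. As drawn, from left to right, this step is a [1,5]-sigmatropic shift of an acyl group around a cyclopentadiene ring.

What is the reactant? Its ring has five atoms, all carbon: C5, C7, C1, C9 and C6, in that order around the ring. C5 is the saturated ring atom, and it carries four carbon neighbours: a methyl group, the carbonyl carbon C3 of the acetyl group, and the ring atoms C7 and C6. The other four ring atoms form two double bonds, one between C7 and C1, one between C9 and C6. A formyl group stands on C9, and C7, C1 and C6 each bear one hydrogen. C5 is also the stereocentre of the reactant.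

Where does C3 go? Walk along the ring from C5 and you reach C6 in one bond, so C3 moves to a direct neighbour of its old atom. Its oxygen and its methyl group stay on it. What must the ring do in the same step? C6-C9 drops to a single bond, and C1-C7 drops to a single bond. C5-C7 rises to a double bond, and C9-C1 rises to a double bond.

What is new in the product? C6 is now the saturated ring atom and the stereocentre, bearing the acetyl group and its hydrogen, and C5 now stands in a double bond with its methyl group on it.

Geometries from B3LYP-D3(BJ)/def2-SVP; on them electronic energies in the gas phase, barriers from the reactant at its lowest located minimum. At M06-2X/def2-TZVP this step's barrier is 18.2 kcal/mol, at ωB97M-V/def2-TZVP 19.9 kcal/mol: a move by +1.7 kcal/mol. That move has a median of +1.6 kcal/mol in its class (136 steps computed alike) and runs from +1.2 kcal/mol to +1.9 kcal/mol in eight of ten: this step lies inside that span. Add the class's median to a barrier at M06-2X/def2-TZVP: in eight of ten or more of these steps the sum lay within 0.4 kcal/mol of the barrier at ωB97M-V/def2-TZVP; on a next step of the class allow for as much. On this step itself 18.2 kcal/mol with the median added gives 19.8 kcal/mol, 0.1 kcal/mol from the 19.9 kcal/mol at ωB97M-V/def2-TZVP: within that allowance; taken as it is, the barrier at M06-2X/def2-TZVP misses that at ωB97M-V/def2-TZVP by 1.7 kcal/mol; this step is one of the 136 steps counted.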